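Start with me at the reactant end of the path, where every bond stands as drawn on the left of this scheme: `Cl[C:7]#[N+:1][N-:3]c1ccccc1.CC[C:2](C)=[CH2:9]>>CC[C@:2]1(C)[C:7](Cl)=[N:1][N:3](c2ccccc2)[CH2:9]1`. You have two molecules to look at. Take `Cl[C:7]#[N+:1][N-:3]c1ccccc1` and read along its chain: chlorine sits on C7, a triple bond joins C7 to N1, and a single bond joins N1 to N3, which carries the phenyl ring. N1 bears the positive formal charge, N3 the negative one. Now take `[CH2:9]=[C:2](C)CC`: a double bond joins C2 to C9, C2 carries a methyl and an ethyl group, and C9 is a methylene end.

The step drawn here, read from left to right, is a 1,3-dipolar cycloaddition of a nitrile imine to an alkene.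

Now compare with the right-hand side. Two bonds form: C7-C2 and N3-C9. C2-C9 drops to a single bond. The product holds a five-membered ring. Walk round that ring and you pass C2, C7, N1, N3 and C9. A double bond now joins C7 and N1, chlorine is still on C7, and the phenyl ring is still on N3. The formal charges are gone, and C2 now has four carbon neighbours.

For energies, keep this in mind: the level is B3LYP-D3(BJ)/def2-SVP in the gas phase, the energies are given in electronic energy and a barrier is counted from the complex of the two partners, unless something else is named. For the bonds, note that the charges are IAO charges and the bond orders are of Wiberg's kind, in the IAO basis.

Keep your eye on two pairs of atoms from here on, C7 with C2 and N3 with C9. How far apart do those pairs stand at a point on the climb? The point at 25% of the stretch of the path in which the bonds change has an electronic energy at B3LYP-D3(BJ)/def2-SVP in the gas phase of 6.4 kcal/mol above the complex of the two partners, with 2.48 Å for C7-C2 (bond order 0.14), 2.56 Å for N3-C9 (0.13).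

Where does the transition state lie? The transition state is reached at 31% of the stretch of the path in which the bonds change. Judged by how far the bond changes have come at the transition state, 19% on average (under 40% early, over 60% late), the transition state is early; the per cent of the stretch says where it lies on the way, which is another measure.

How high is the barrier? You get a barrier that comes to 6.6 kcal/mol above the complex of the two partners, in electronic energy at B3LYP-D3(BJ)/def2-SVP in the gas phase. Right beside it stands a barrier that comes to 9.9 kcal/mol above the complex of the two partners, in electronic energy at ωB97M-V/def2-TZVP//B3LYP-D3(BJ)/def2-SVP in the gas phase. The path runs in one stage.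

Turn back to the same two pairs, C7 with C2 and N3 with C9, now on the far side of the transition state. What lengths do C7-C2 and N3-C9 reach? The point at 98% of the stretch of the path in which the bonds change has an electronic energy at B3LYP-D3(BJ)/def2-SVP in the gas phase of 42.1 kcal/mol below the complex of the two partners, with 1.60 Å for C7-C2 (bond order 0.93), 1.66 Å for N3-C9 (0.89). The point at 98% of that stretch is not the path's end: its energy stands 22.4 kcal/mol above the minimum at the product end of the path. The step comes out with a -64.5 kcal/mol reaction energy between the minima at the two ends of the path, in electronic energy at B3LYP-D3(BJ)/def2-SVP in the gas phase.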